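`Brc1ccc([C:3]#[N+:7][CH2-:2])cc1.[CH2:4]=[O:8]`

The bromine stands on an aryl ring, and that ring is attached to C3. C3 is triply bonded to N7, which bears a formal positive charge, and N7 is joined to C2, a methylene carbon with a formal negative charge. The other molecule has only two heavy atoms: C4, a methylene carbon, doubly bonded to O8. With labels on the reacting atoms, the step as drawn is `Brc1ccc([C:3]#[N+:7][CH2-:2])cc1.[CH2:4]=[O:8]>>Brc1ccc([C:3]2=[N:7][CH2:2][O:8][CH2:4]2)cc1`.

The step drawn here, read from left to right, is a 1,3-dipolar cycloaddition of a nitrile ylide to a carbonyl group.

Read from the drawing, C3 and C4 are atoms that join, and so are C2 and O8. Two bonds form, C3-C4 and C2-O8, while C3-N7 drops to a double bond and C4-O8 drops to a single bond. N7 stays bonded to both C3 and C2, and C3 keeps the aryl ring with its bromine. The product holds a five-membered ring with one nitrogen atom and one oxygen atom in it. Its ring atoms run C3, N7, C2, O8, C4 and back to C3. What the drawing leaves open is where the transition state lies, how high the barrier is and how far C3-C4 and C2-O8 have come along the way.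

Numbers are needed from here on. The setting, unless another is named: electronic energy, B3LYP-D3(BJ)/def2-SVP, the gas phase, with a barrier measured from the complex of the two partners. By bond order is meant the Wiberg bond order in the IAO basis.

Where does the transition state lie on the path? The transition state comes at 34% of the stretch of the path in which the bonds change.

The atoms to look at there are C3 and C4, and C2 and O8. What separates each pair at that point? In the calculation, once 34% of the stretch of the path in which the bonds change lies behind, the electronic energy at B3LYP-D3(BJ)/def2-SVP in the gas phase has come to 1.9 kcal/mol above the complex of the two partners; C3-C4 measures 2.15 Å (bond order 0.35), C2-O8 measures 2.51 Å (0.14).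

How far have the bond changes come there? Judged by how far the bond changes have come at the transition state, 20% on average (under 40% early, over 60% late), the transition state is early; the per cent of the stretch says where it lies on the way, which is another measure.

How high is the barrier? The calculation gives a 1.9 kcal/mol barrier in electronic energy above the complex of the two partners at B3LYP-D3(BJ)/def2-SVP in the gas phase. Beside it stands a 2.6 kcal/mol barrier in electronic energy above the complex of the two partners at ωB97M-V/def2-TZVP//B3LYP-D3(BJ)/def2-SVP in the gas phase. The path runs in one stage.

Then C3-C4 and C2-O8 are the bonds to look at again. What do their lengths and bond orders come to on the stretch beyond the transition state? Along the computed path, once 76% of the stretch of the path in which the bonds change lies behind, the electronic energy at B3LYP-D3(BJ)/def2-SVP in the gas phase has come to 18.3 kcal/mol below the complex of the two partners; C3-C4 measures 1.69 Å (bond order 0.87), C2-O8 measures 1.98 Å (0.60). The point at 76% of that stretch is not the path's end: its energy stands 36.5 kcal/mol above the minimum at the product end of the path. The step as drawn comes out with a -54.8 kcal/mol reaction energy in electronic energy between the minima at the two ends of the path at B3LYP-D3(BJ)/def2-SVP in the gas phase. For steps of this kind the more reliable ωB97M-V/def2-TZVP puts the reaction energy about 7 kcal/mol lower than B3LYP-D3(BJ)/def2-SVP does, which would make it about -62 kcal/mol for this step.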